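`[CH2:6]=[NH+:9][CH2-:2].C[C:3]#[C:7]c1ccccn1`

The ring in which the bonds change holds five atoms, in the order C2, N9, C6, C3 and C7. The reaction as drawn is `[CH2:6]=[NH+:9][CH2-:2].C[C:3]#[C:7]c1ccccn1>>C[C:3]1=[C:7](c2ccccn2)[CH2:2][NH:9][CH2:6]1`. The step drawn here, read from left to right, is a 1,3-dipolar cycloaddition of an azomethine ylide to an alkyne. On the left, the azomethine ylide `[CH2:6]=[NH+:9][CH2-:2]` is a chain of three heavy atoms. C6 is a methylene end joined to N9 by a double bond, N9 bears one hydrogen and a formal positive charge, and C2 is a methylene end with a formal negative charge. The alkyne `C[C:3]#[C:7]c1ccccn1` has its triple bond between C3 and C7. C3 bears the methyl group, and C7 bears the pyridine ring, joined through the ring carbon next to the ring nitrogen. The product `C[C:3]1=[C:7](c2ccccn2)[CH2:2][NH:9][CH2:6]1` is drawn without formal charges. Two bonds form: C6-C3 links the methylene end at the double bond to the methyl-bearing carbon, and C2-C7 links the charged methylene end to the pyridine-bearing carbon. C6-N9 drops to a single bond. C3-C7 is triple on the left and double on the right, where it lies inside the new ring. N9 now stands between two methylene groups and keeps its hydrogen, and the pyridine ring is drawn alike on both sides.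

The structures show which atoms are linked, and the energies come from the calculation. For this step, what follows is electronic energy at B3LYP-D3(BJ)/def2-SVP in the gas phase, with each barrier counted from the complex of the two partners, wherever nothing else is named. The charges are IAO charges and the bond orders are of Wiberg's kind, in the IAO basis. The path has a single stage.

Where on the path does the transition state lie? The transition state comes at 29% of the stretch of the path in which the bonds change. The atoms to look at there are C6 and C3 on one side of the ring, C2 and C7 on the other: 29% of the way along the stretch of the path in which the bonds change, the electronic energy at B3LYP-D3(BJ)/def2-SVP in the gas phase lies 12.6 kcal/mol above the complex of the two partners; C6-C3 measures 2.41 Å (bond order 0.23), C2-C7 measures 2.61 Å (0.15).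

How high is the climb to this saddle point? The calculation finds a 12.6 kcal/mol barrier in electronic energy above the complex of the two partners at B3LYP-D3(BJ)/def2-SVP in the gas phase. Beside it stands an 11.5 kcal/mol barrier in electronic energy above the complex of the two partners at ωB97M-V/def2-TZVP//B3LYP-D3(BJ)/def2-SVP in the gas phase.

Is this transition state early or late? Early or late is judged here by the bond orders: on average the two forming bonds have come 19% of their way at the transition state (early under 40%, late over 60%), which makes it early; the place on the way, in per cent of the stretch, is a second measure.

Then C6-C3 and C2-C7 come into view once more: 99% of the way along the stretch of the path in which the bonds change, the electronic energy at B3LYP-D3(BJ)/def2-SVP in the gas phase lies 48.9 kcal/mol below the complex of the two partners; C6-C3 measures 1.55 Å (bond order 0.97), C2-C7 measures 1.62 Å (0.93). From the point at 99% of that stretch the energy has 19.4 kcal/mol yet to fall to the minimum at the product end of the path. The step as a whole shows a reaction energy that comes to -68.3 kcal/mol in electronic energy between the minima at the two ends of the path at B3LYP-D3(BJ)/def2-SVP in the gas phase.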